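`Br[C:8]([CH:7]=[CH2:1])=[CH2:9].C/[CH:5]=[CH:2]/C=O`

I have to make two bonds, C1-C2 and C9-C5, in `Br[C:8]([CH:7]=[CH2:1])=[CH2:9].C/[CH:5]=[CH:2]/C=O>>C[C@@H:5]1[CH2:9][C:8](Br)=[CH:7][CH2:1][C@H:2]1C=O`. Three double bonds give way to pay for them. C1-C7 drops to a single bond. C8-C9 drops to a single bond. C2-C5 drops to a single bond. C7-C8 rises to a double bond. The bromine stays on C8, the methyl group stays on C5, and the formyl group stays on C2. Reading round the product, I pass C1, C2, C5, C9, C8 and C7, and that makes a six-membered ring. As drawn, from left to right, this step is a Diels-Alder reaction. The transition state is exo, and it is s-cis at the carbonyl group on C2.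

Now the energy. How high is the saddle point? High above what? One saddle point can carry several correct numbers, and I want each one tied to its own zero. I fix the convention now: unless the sentence names something else, read every energy as electronic energy at ωB97M-V/def2-TZVP on geometries from B3LYP-D3(BJ)/def2-SVP in the gas phase and every barrier as measured from the separated molecules. The calculation gives a barrier of 18.6 kcal/mol in electronic energy above the separated molecules at ωB97M-V/def2-TZVP//B3LYP-D3(BJ)/def2-SVP in the gas phase.

That count starts from the two molecules apart. The two partners also form a complex, and that minimum is a starting point of its own. The complex comes with a barrier of 19.8 kcal/mol in electronic energy above the complex of the two partners at ωB97M-V/def2-TZVP//B3LYP-D3(BJ)/def2-SVP in the gas phase.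

How far apart do the two zeros lie with the method that made the geometries? I check that next. Counted from the complex of the two partners the barrier in electronic energy at B3LYP-D3(BJ)/def2-SVP in the gas phase is 3.5 kcal/mol higher than counted from the separated molecules. Keep basis-set superposition in mind: with a double-zeta basis, partners that sit close use each other's basis functions, so the complex and the saddle point both come out a few kcal/mol too low relative to the separated molecules. I note that and turn to the second thing I can vary.

The geometries stay fixed now, and only the energy method changes. What does each method give? In the calculation, the barrier in electronic energy above the separated molecules in the gas phase, always with the saddle point and the minima on both sides as optimised at B3LYP-D3(BJ)/def2-SVP, comes to 11.3 kcal/mol at B3LYP-D3(BJ)/def2-SVP, 10.9 kcal/mol at B3LYP-D3(BJ)/6-31G(d), 12.7 kcal/mol at PBE0-D3(BJ)/def2-TZVP, 19.0 kcal/mol at ωB97X-D/def2-TZVP and 18.6 kcal/mol at ωB97M-V/def2-TZVP. I take each one against the method behind the geometries. Set against B3LYP-D3(BJ)/def2-SVP, B3LYP-D3(BJ)/6-31G(d)//B3LYP-D3(BJ)/def2-SVP moves the barrier, counted from the separated molecules, by 0.4 kcal/mol: the two values count as about the same; both barriers are in electronic energy in the gas phase. Next, set against B3LYP-D3(BJ)/def2-SVP, PBE0-D3(BJ)/def2-TZVP//B3LYP-D3(BJ)/def2-SVP raises the barrier, counted from the separated molecules, by 1.4 kcal/mol; both barriers are in electronic energy in the gas phase. Then, set against B3LYP-D3(BJ)/def2-SVP, ωB97X-D/def2-TZVP//B3LYP-D3(BJ)/def2-SVP raises the barrier, counted from the separated molecules, by 7.7 kcal/mol; both barriers are in electronic energy in the gas phase.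

That settles my count of the climb. Now I follow the step to its end. Where does it lead?

The step has a reaction energy of -37.5 kcal/mol in electronic energy between the minima at the two ends of the path at ωB97M-V/def2-TZVP//B3LYP-D3(BJ)/def2-SVP in the gas phase. The path shows a reaction energy of -34.1 kcal/mol in electronic energy between the minima at the two ends of the path at B3LYP-D3(BJ)/def2-SVP in the gas phase.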